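What can be read off the drawing before any energy is asked for? The diene `[CH2:4]=[CH:8]/[CH:3]=[CH:1]/C(F)(F)F` carries a trifluoromethyl group on C1, while its other end, C4, is a plain methylene end. The partner `O=C/[CH:7]=[CH:5]/Cl` has an aldehyde group on C7 and a chlorine on C5. Two bonds form, C4-C7 and C1-C5, and the product `O=C[C@@H]1CC=C[C@H](C(F)(F)F)[C@H]1Cl` is a six-membered ring. The transition state is endo, with the diene s-cis.

How high should the climb be? The forecaster reasoned that the trifluoromethyl group would weaken the diene as a donor. It thought that aldehyde and chlorine would leave the other partner poor in electrons as well, so that the two should stabilise each other only weakly at the saddle point. It also expected the neighbouring trifluoromethyl group and chlorine to add to the barrier. For the reaction energy the forecaster reasoned that trading two pi bonds for two sigma bonds should release much energy, and that the lost conjugation on both sides would take some of it back.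

A number means nothing until its convention is fixed: unless something else is named, an energy here is an electronic energy at ωB97M-V/def2-TZVP on geometries from B3LYP-D3(BJ)/def2-SVP in the gas phase, and a barrier is counted from the separated molecules. In that convention the calculation finds a barrier in electronic energy above the separated molecules at ωB97M-V/def2-TZVP//B3LYP-D3(BJ)/def2-SVP in the gas phase that comes to 19.5 kcal/mol. On the height of the saddle point, the blind forecast of 24.0 kcal/mol for the barrier in electronic energy above the separated molecules at ωB97M-V/def2-TZVP//B3LYP-D3(BJ)/def2-SVP in the gas phase was 4.5 kcal/mol too high. The ring closure comes with a reaction energy of -44.0 kcal/mol in electronic energy between the separate, relaxed molecules of the two sides at ωB97M-V/def2-TZVP//B3LYP-D3(BJ)/def2-SVP in the gas phase. The blind forecast of -30.0 kcal/mol for the reaction energy in electronic energy between the separate, relaxed molecules of the two sides at ωB97M-V/def2-TZVP//B3LYP-D3(BJ)/def2-SVP in the gas phase was 14.0 kcal/mol too high.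

Is that first number the barrier? It is one of them. Which kind of energy is meant has to be known next. With the vibrations included, going from electronic energy to electronic energy with zero-point energy at B3LYP-D3(BJ)/def2-SVP in the gas phase raises the barrier, counted from the separated molecules, by 1.7 kcal/mol. One step on, going from electronic energy to enthalpy at B3LYP-D3(BJ)/def2-SVP in the gas phase moves the barrier, counted from the separated molecules, by 0.8 kcal/mol, which counts as about the same. The free energy of activation is the free energy of the transition state minus that of the chosen starting point, and it is the quantity that enters a rate constant. Here going from electronic energy to free energy (harmonic, 1 atm) at B3LYP-D3(BJ)/def2-SVP in the gas phase raises the barrier, counted from the separated molecules, by 15.2 kcal/mol. What does the treatment of the low modes do? The computed reply is that going from electronic energy to free energy (low modes after Grimme, 1 atm) at B3LYP-D3(BJ)/def2-SVP in the gas phase raises the barrier, counted from the separated molecules, by 16.0 kcal/mol. The standard state must be named too, and with it the optimised structures yield a barrier in free energy (harmonic, 1 M) above the separated molecules at ωB97M-V/def2-TZVP//B3LYP-D3(BJ)/def2-SVP in the gas phase that comes to 32.8 kcal/mol.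

From where is all this counted? The two partners can also form a complex, and from there the same saddle point has a barrier in electronic energy above the complex of the two partners at ωB97M-V/def2-TZVP//B3LYP-D3(BJ)/def2-SVP in the gas phase that comes to 20.7 kcal/mol. How far apart do the two zeros lie at the level of the geometries? There, counted from the complex of the two partners the barrier in electronic energy at B3LYP-D3(BJ)/def2-SVP in the gas phase is 4.4 kcal/mol higher than counted from the separated molecules. One caution: in a basis of this size each partner borrows the other's basis functions once the two are close, which lowers the complex and the transition state by a few kcal/mol against the separated molecules (basis-set superposition).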